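`C1CC1[C@@H:2]([CH:1]=[CH2:8])[S:5][C:3]#[N:4]`

Reading the drawing first: C2 carries the cyclopropyl group, the sulfur S5 and the alkene carbon C1. C3 and N4 are the cyano group on S5, and C8 is the methylene end of the alkene. The step as drawn: `C1CC1[C@@H:2]([CH:1]=[CH2:8])[S:5][C:3]#[N:4]>>C1CC1/[CH:2]=[CH:1]/[CH2:8][N:4]=[C:3]=[S:5]`. As drawn, from left to right, this step is a [3,3]-sigmatropic rearrangement of an allylic cyanate or thiocyanate to an isocyanate or isothiocyanate. N4-C8 forms and S5-C2 breaks. C3-S5 rises to a double bond, C2-C1 rises to a double bond and C1-C8 drops to a single bond, while the triple bond N4-C3 becomes a double bond. At the transition state the reacting atoms form a ring of six atoms.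

The forecaster reasoned that some positive character should build at C2. It thought the cyclopropyl group should stabilize that character. The forecaster expected this and the gain of alkene conjugation to trim the barrier a little. For the overall step, the forecaster expected a clearly exothermic result. It reasoned that the isothiocyanate should be intrinsically preferred and that the more substituted conjugated alkene should add to this.

Now, how high is the climb? Convention for these notes: unless something else is named, barriers are counted from the reactant at its lowest located minimum and given in electronic energy, in the gas phase, at ωB97M-V/def2-TZVP//B3LYP-D3(BJ)/def2-SVP. The saddle point stands at a barrier that comes to 23.5 kcal/mol in electronic energy above the reactant at its lowest located minimum at ωB97M-V/def2-TZVP//B3LYP-D3(BJ)/def2-SVP in the gas phase. The blind forecast of 22.0 kcal/mol for the barrier in electronic energy above the reactant at its lowest located minimum at ωB97M-V/def2-TZVP//B3LYP-D3(BJ)/def2-SVP in the gas phase came out 1.5 kcal/mol too low, which counts as a hit.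

Next question: what happens to that figure as the kind of energy changes? Zero-point energy comes first, and the step has a barrier that comes to 23.2 kcal/mol in electronic energy with zero-point energy above the reactant at its lowest located minimum at ωB97M-V/def2-TZVP//B3LYP-D3(BJ)/def2-SVP in the gas phase. Enthalpy is the next stop, with a barrier that comes to 22.7 kcal/mol in enthalpy above the reactant at its lowest located minimum at ωB97M-V/def2-TZVP//B3LYP-D3(BJ)/def2-SVP in the gas phase. Moving on to free energy, the calculation finds a barrier that comes to 24.2 kcal/mol in free energy (harmonic, 1 atm) above the reactant at its lowest located minimum at ωB97M-V/def2-TZVP//B3LYP-D3(BJ)/def2-SVP in the gas phase. Treating the low modes after Grimme gives a barrier that comes to 23.8 kcal/mol in free energy (low modes after Grimme, 1 atm) above the reactant at its lowest located minimum at ωB97M-V/def2-TZVP//B3LYP-D3(BJ)/def2-SVP in the gas phase.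

The standard state of a free energy for dissolved species is a fixed reference concentration, counted in moles per litre where a gas counts in pressure. On that molar scale the harmonic treatment has a barrier that comes to 24.2 kcal/mol in free energy (harmonic, 1 M) above the reactant at its lowest located minimum at ωB97M-V/def2-TZVP//B3LYP-D3(BJ)/def2-SVP in the gas phase. The Grimme treatment on the same scale has a barrier that comes to 23.8 kcal/mol in free energy (low modes after Grimme, 1 M) above the reactant at its lowest located minimum at ωB97M-V/def2-TZVP//B3LYP-D3(BJ)/def2-SVP in the gas phase.

Where does the count start? One molecule reacts here, so separated partners play no part. The end of the path is a starting point of its own, and it carries a barrier that comes to 23.5 kcal/mol in electronic energy above the minimum at the reactant end of the path at ωB97M-V/def2-TZVP//B3LYP-D3(BJ)/def2-SVP in the gas phase.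

Last, where the step leads. The path has a -4.9 kcal/mol reaction energy in electronic energy between the minima at the two ends of the path at ωB97M-V/def2-TZVP//B3LYP-D3(BJ)/def2-SVP in the gas phase. The reaction has a -4.9 kcal/mol reaction energy in electronic energy between the reactant and the product, each at its lowest located minimum at ωB97M-V/def2-TZVP//B3LYP-D3(BJ)/def2-SVP in the gas phase. The step shows a -13.3 kcal/mol reaction energy in electronic energy between the minima at the two ends of the path at B3LYP-D3(BJ)/def2-SVP in the gas phase. The blind forecast of -12.0 kcal/mol for the reaction energy in electronic energy between the reactant and the product, each at its lowest located minimum at ωB97M-V/def2-TZVP//B3LYP-D3(BJ)/def2-SVP in the gas phase came out 7.1 kcal/mol too low.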